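`C[SiH:3](C)[CH2:9]/[CH:5]=[CH:4]/Oc1ccccc1`

What does exchanging the tert-butyl group on C4 for a phenoxy group do to the barrier and the transition state of the shift of silicon from C9 to C4?

Si3-C4 has to form and Si3-C9 has to break, in the same step. In the drawn structures, C5-C4 drops to a single bond and C9-C5 rises to a double bond. The phenoxy member runs `C[SiH:3](C)[CH2:9]/[CH:5]=[CH:4]/Oc1ccccc1>>C[SiH:3](C)[C@H:4](Oc1ccccc1)[CH:5]=[CH2:9]`, and the tert-butyl member runs `CC(C)(C)/[CH:4]=[CH:5]/[CH2:9][SiH:3](C)C>>CC(C)(C)[C@H:4]([SiH:3](C)C)[CH:5]=[CH2:9]`. In both molecules the silicon carries two methyl groups and one hydrogen. The varied group sits directly on C4, an atom that gains a bond. In the phenoxy member C4 is bonded to oxygen, and in the tert-butyl member to a carbon bearing three methyl groups.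

Three things are open. How high is the barrier in each member? How do the two silicon bonds stand at each transition state? What charge sits on C4?

What follows is electronic energy at ωB97M-V/def2-TZVP on geometries from B3LYP-D3(BJ)/def2-SVP in the gas phase wherever nothing else is named, with each barrier counted from the reactant at its lowest located minimum. With the group exchanged, from the tert-butyl member to the phenoxy member the barrier in electronic energy above the reactant at its lowest located minimum at ωB97M-V/def2-TZVP//B3LYP-D3(BJ)/def2-SVP in the gas phase goes up by 1.8 kcal/mol, from 49.9 kcal/mol to 51.7 kcal/mol.

Now the two transition states. The charges are IAO charges and the bond orders are of Wiberg's kind, in the IAO basis, at B3LYP-D3(BJ)/def2-SVP. The group stands on C4. The bond to ask about next is Si3-C4, the new bond at that atom. What do its length and the charges on Si3 and C9 look like in the two members? The two members are about the same in the Si3-C4 distance, the charge on Si3 and the charge on C9, all at the transition state.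

The other bond is Si3-C9, the one lost at the opposite end of the chain. How long is it in each member? Si3-C9 at the transition state of the phenoxy member, 2.40 Å, is longer than that bond at the transition state of the tert-butyl member, 2.33 Å.

How do the two bonds stand against one another inside each member? Si3-C4 at the transition state of the tert-butyl member, 2.36 Å, and Si3-C9, 2.33 Å, are about the same, and at the transition state of the tert-butyl member, Si3-C4 is less advanced than Si3-C9. Si3-C4 at the transition state of the phenoxy member, 2.36 Å, is shorter than Si3-C9, 2.40 Å, and at the transition state of the phenoxy member, Si3-C9 is further along than Si3-C4. Along the path, the transition state is central in both members.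

Now C4 itself, the atom that bears the exchanged group. What charge does it carry? The charge on C4 at the transition state of the tert-butyl member, -0.27 e, is more negative than that at the transition state of the phenoxy member, -0.09 e.

The step ends with silicon and the varied group both on C4 and a double bond between C9 and C5. The reaction energy in electronic energy between the separate, relaxed molecules of the two sides at ωB97M-V/def2-TZVP//B3LYP-D3(BJ)/def2-SVP in the gas phase for the tert-butyl member, 4.0 kcal/mol, and that for the phenoxy member, 3.8 kcal/mol, are about the same.

Does the Si3-C9 distance go along with the barrier in this pair?

In this pair the lower barrier in electronic energy above the reactant at its lowest located minimum at ωB97M-V/def2-TZVP//B3LYP-D3(BJ)/def2-SVP in the gas phase goes with the shorter Si3-C9 distance at the transition state.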